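The reacting atoms and the groups around them can be read off the drawn reaction, `[CH3:5][OH:8].COC(=O)OC[CH:3]=[O:4]>>[CH2:5]=[O:8].COC(=O)OC[CH2:3][OH:4]`. As drawn, from left to right, this step is an uncatalysed transfer of two hydrogens from an alcohol to a carbonyl group. The alcohol is methanol, `[CH3:5][OH:8]`. Its carbon, C5, carries three hydrogens, among them H5, and its oxygen, O8, carries H8. C5 has no other neighbour, so this molecule brings no substituent at all to the reacting atoms. The carbonyl partner is an aldehyde, `COC(=O)OC[CH:3]=[O:4]`. Its carbonyl carbon, C3, is double-bonded to O4 and carries one hydrogen. The remaining neighbour of C3 is a methylene carbon, and that carbon bears the oxygen of a methyl carbonate group, so the carbonate stands one carbon away from C3. That group has a carbonyl of its own, and none of its bonds is among those that change. Neither molecule carries a formal charge, and neither contains a ring. Six atoms react: the four heavy atoms C3, O4, C5 and O8, and the two hydrogens H8 and H5. H5 passes from carbon to carbon: H5-C5 breaks and H5-C3 forms. H8 passes from oxygen to oxygen: O8-H8 breaks and H8-O4 forms. C5-O8 rises to a double bond, and C3-O4 drops to a single bond. The products are formaldehyde, `[CH2:5]=[O:8]`, in which C5 keeps its two other hydrogens, and the alcohol `COC(=O)OC[CH2:3][OH:4]`, in which C3 now bears two hydrogens and O4 bears the former H8. Geometries from B3LYP-D3(BJ)/def2-SVP; on them electronic energies in the gas phase, barriers from the separated molecules. The barrier of this step: 23.6 kcal/mol at B3LYP/def2-SVP; 19.8 kcal/mol at B3LYP-D3(BJ)/def2-SVP; the move, -3.8 kcal/mol. Its class, 123 steps computed alike, has a median of -4.9 kcal/mol for that change, with eight of ten from -6.3 kcal/mol to -3.9 kcal/mol: this step lies over the upper end of that span. For a next step of this class computed alike: add the class's median to the barrier at B3LYP/def2-SVP and allow for 1.4 kcal/mol: in eight of ten or more of these steps the sum lay that near the barrier at B3LYP-D3(BJ)/def2-SVP. On this step itself 23.6 kcal/mol with the median added gives 18.7 kcal/mol, 1.1 kcal/mol from the 19.8 kcal/mol at B3LYP-D3(BJ)/def2-SVP: within that allowance; that allowance is the span's longer side: a step can lie beyond the nearer end of the span and within the allowance; with nothing added the two barriers lie 3.8 kcal/mol apart; this step is one of the 123 steps counted. On the same geometries the more reliable ωB97M-V/def2-TZVP gives this step a barrier of 29.1 kcal/mol.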